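I have two reactions to read: `C[C:4]1([NH2:12])C([CH:6]=[O:9])[CH2:14]1>>[H]/[N:12]=[C:4](\C)C1[CH:6]([OH:9])[CH2:14]1` and `[N:2]1=[CH:15][O:1][C@@H:7]2[CH2:16][C@H:5]12>>[N:2](/[CH:15]=[O:1])=[CH:5]/[CH:7]=[CH2:16]`. One moves a hydrogen from nitrogen to oxygen in an amino aldehyde while its three-membered ring is rebuilt, the other opens a fused bicycle into an open chain: does the gap between their two barriers move on the way from electronic energy to free energy?

I take the first reaction and read it atom by atom. The reactant is `C[C:4]1([NH2:12])C([CH:6]=[O:9])[CH2:14]1`. It is a ring of three carbons. C4 is one corner. It bears a methyl group and the amino group, whose nitrogen is N12. One of the amino hydrogens is H12. The second corner is an unlabelled carbon with one hydrogen, and it bears the aldehyde group, carbon C6 and oxygen O9. The third corner is the methylene carbon C14. I commit to the changes now. N12-H12 breaks. O9-H12 forms. The hydrogen has gone from the amine to the aldehyde oxygen. C4-C14 breaks, and the old ring is open at that edge. C14-C6 forms, and a new ring closes. C4-N12 rises to a double bond. C6-O9 drops to a single bond. The product is `[H]/[N:12]=[C:4](\C)C1[CH:6]([OH:9])[CH2:14]1`. I check what is new in it. There is an imine, with the methyl group still on C4. There is a hydroxyl group on C6. There is again a ring of three carbons, but its corners are now C6, C14 and the unlabelled carbon. C4 has left the ring and hangs on that unlabelled carbon. The aldehyde and the amine are gone. I trace the reacting atoms: C4, N12, H12, O9, C6, C14, and back to C4. At the saddle point they form a ring of six atoms.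

Now the second reaction. The reactant is `[N:2]1=[CH:15][O:1][C@@H:7]2[CH2:16][C@H:5]12`. It has two rings that share one edge. The ring of five runs through N2, C15, O1, C7 and C5, with a double bond between N2 and C15. The ring of three is made of C7, C16 and C5, and C16 is its methylene corner. The shared edge joins C7 and C5, and it stays. I commit to the changes. C16-C5 breaks, and the ring of three is open. C7-O1 breaks, and the ring of five is open too. C16-C7 rises to a double bond. O1-C15 rises to a double bond. C15-N2 drops to a single bond. N2-C5 rises to a double bond. The product is `[N:2](/[CH:15]=[O:1])=[CH:5]/[CH:7]=[CH2:16]`. It is an open chain. At one end stands a formyl group, C15 with O1, bound to N2. Then comes the imine from N2 to C5, then C7, then the vinyl end at C16. Every hydrogen sits on the carbon where it began. The reacting atoms run C16, C5, N2, C15, O1, C7, and at the saddle point they form a ring of six atoms.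

I set the two drawings side by side. Both start with a ring of three carbons, and each gives up one edge of it. Both end with a double bond between carbon and nitrogen that was single at the start. In both the reacting atoms close a ring of six. The differences are many. One molecule builds a new small ring and keeps a ring at the end; the other ends with none. One forms two bonds and breaks two; the other breaks two and forms none. One turns a carbonyl group into a hydroxyl group; the other makes a carbonyl group. The substituents differ as well.

Sorting the two by what goes in, what moves and what comes out, in the first reaction a hydrogen is among the atoms whose bonds form or break, in the second reaction none is; both start from one molecule and end as one.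

The level is ωB97M-V/def2-TZVP on geometries from B3LYP-D3(BJ)/def2-SVP in the gas phase throughout; each barrier is counted from the minimum at the reactant end of the path. Zero-point and thermal terms come from a frequency calculation at B3LYP-D3(BJ)/def2-SVP, at 298.15 K. The barrier of the first reaction, kind by kind, in kcal/mol: 45.5 (electronic energy), 42.4 (with zero-point energy), 42.3 (enthalpy), 42.3 (free energy, harmonic, 1 atm), 42.4 (free energy, low modes after Grimme, 1 M). From electronic energy to free energy, the second reaction's barrier in kcal/mol reads 48.7 (electronic energy), 45.7 (zero-point energy added), 46.1 (enthalpy), 45.3 (free energy, harmonic, 1 atm), 45.3 (free energy, low modes after Grimme, 1 M). From 1 atm to 1 M neither free-energy barrier moves: in each reaction one species becomes one saddle point. What is left of the last step once the standard state is set aside, +0.1 in the first reaction and 0.0 kcal/mol in the second, is the low modes' treatment after Grimme.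

H12 goes from N12 to O9, and I place the amino aldehyde beside others of its kind: among the 320 reactions from one molecule, where a hydrogen goes from nitrogen to oxygen, the zero-point step has a median of -3.6 and its first and last tenth at -4.7 and -2.2 kcal/mol: the first reaction's, -3.1 kcal/mol, lies between these two tenths. Next the bicycle, whose six reacting atoms are carbon, nitrogen and oxygen alone: the second reaction's zero-point step, -3.0 kcal/mol, lies between the first and the last tenth of the 117 reactions from one molecule with no hydrogen among the atoms whose bonds form or break, whose changing bonds close a ring of six: median -2.2, first and last tenth -3.9 and -0.5 kcal/mol. Side by side now, hydrogen shift and ring opening: zero-point energy shifts the first reaction's barrier by -3.1 and the second's by -3.0 kcal/mol: the two steps are about the same. I count the bonds to hydrogen off the two drawings, and above 2,500 cm-1 the first reaction has nine modes in the reactant and eight at the saddle point, the second five and five; in both the first count equals the number of bonds to hydrogen atoms. The hydrogen on the move is H12, held by N12 at the start and by O9 at the end, and of the two zero-point steps the modes above 2,500 cm-1 give -4.7 in the first reaction and 0.0 kcal/mol in the second, 4.7 kcal/mol apart, the lower in the first reaction; all other modes together give +1.6 in the first and -3.0 kcal/mol in the second. Pairs built like mine are many: this pair's two zero-point steps are about the same; in 79 of 100 pairs of this kind the zero-point step is the lower where a hydrogen is among the atoms whose bonds form or break. Back to my question on the hydrogen shift and the ring opening: counted as the first reaction's barrier less the second's, the gap is -3.2 kcal/mol in electronic energy and -2.9 kcal/mol in free energy (low modes after Grimme, 1 M): it has moved by no more than 1.0 kcal/mol.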